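Take two molecules, `Cl[C:2]#[N+:5][O-:4]` and `O=[N+]([O-])/[CH:8]=[CH:6]/C1CC1`, and ask what they can do to each other. In the chlorine-bearing molecule, C2 carries the chlorine and is joined to N5, and N5 is joined to O4. In the other molecule, C6 and C8 are the two carbons of the double bond: C8 bears the nitro group, and C6 bears the cyclopropyl ring. Now look at the ends of the chain, C2 and O4. Each needs a partner among the two alkene carbons, and you can pair them in two ways.

Pair C2 with C6 and O4 with C8, and you are on the nitro-bearing carbon at oxygen path, `Cl[C:2]#[N+:5][O-:4].O=[N+]([O-])/[CH:8]=[CH:6]/C1CC1>>O=[N+]([O-])[C@@H:8]1[O:4][N:5]=[C:2](Cl)[C@H:6]1C1CC1`. Here C2-C6 forms and O4-C8 forms. Its product, `O=[N+]([O-])[C@@H:8]1[O:4][N:5]=[C:2](Cl)[C@H:6]1C1CC1`, has C8 bonded to the ring oxygen O4.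

Swap the pairs, and you are on the nitro-bearing carbon at carbon path, `Cl[C:2]#[N+:5][O-:4].O=[N+]([O-])/[CH:8]=[CH:6]/C1CC1>>O=[N+]([O-])[C@@H:8]1[C:2](Cl)=[N:5][O:4][C@H:6]1C1CC1`. Now C2-C8 forms and O4-C6 forms. Its product, `O=[N+]([O-])[C@@H:8]1[C:2](Cl)=[N:5][O:4][C@H:6]1C1CC1`, has C8 bonded to C2, the ring carbon that bears the chlorine, and has O4 bonded to C6, the carbon with the cyclopropyl ring.

On both paths, C6-C8 drops to a single bond and C2-N5 drops from a triple to a double bond. You start from the same molecules and end with a five-membered ring either way, and only the orientation of the ring differs. What is open, then? How far have the new bonds come at each transition state? How high is each barrier? Which path has the lower one?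

Begin with the nitro-bearing carbon at oxygen path. Its transition state holds the reacting atoms in a ring of five, and the optimised structure has 2.20 Å for C2-C6 and 2.35 Å for O4-C8 at the transition state of the nitro-bearing carbon at oxygen path. How far have those two bonds travelled? Bond orders are Wiberg bond orders in the IAO basis, at B3LYP-D3(BJ)/def2-SVP. In the calculation, C2-C6 has covered 29% of the way to its product bond order at the transition state of the nitro-bearing carbon at oxygen path, and O4-C8 has covered 19% of the way to its product bond order.

Turn now to the nitro-bearing carbon at carbon path, where the reacting atoms again form a ring of five. Its optimised structure has 2.25 Å for C2-C8 and 2.33 Å for O4-C6 at the transition state of the nitro-bearing carbon at carbon path. And the progress of these bonds? Here C2-C8 has covered 26% of the way to its product bond order, and O4-C6 has covered 23% of the way to its product bond order.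

Now you need energies. What follows is electronic energy at ωB97M-V/def2-TZVP on geometries from B3LYP-D3(BJ)/def2-SVP in the gas phase wherever nothing else is named, with each barrier counted from the separated molecules. Put the two transition states on one scale, and you find that going from the nitro-bearing carbon at carbon path to the nitro-bearing carbon at oxygen path raises the barrier in electronic energy above the separated molecules at ωB97M-V/def2-TZVP//B3LYP-D3(BJ)/def2-SVP in the gas phase by 1.6 kcal/mol, from 8.7 kcal/mol to 10.3 kcal/mol. For the verdict, the nitro-bearing carbon at carbon path is favoured over the nitro-bearing carbon at oxygen path, of the paths computed.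

What sets the two transition states apart? Take their place along the way from the molecules to the ring: the transition state is early in both paths. How evenly are the new bonds made on the nitro-bearing carbon at carbon path? C2-C8 and O4-C6 are about equally far along at the transition state of the nitro-bearing carbon at carbon path.

And the two rings at the end of the paths? The reaction energy in electronic energy between the separate, relaxed molecules of the two sides at ωB97M-V/def2-TZVP//B3LYP-D3(BJ)/def2-SVP in the gas phase on the nitro-bearing carbon at oxygen path, -58.3 kcal/mol, is lower than that on the nitro-bearing carbon at carbon path, -55.3 kcal/mol.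

Finally, put the barriers from the geometry optimisation beside the ones you have seen, and you can read that the barrier in electronic energy above the separated molecules at B3LYP-D3(BJ)/def2-SVP in the gas phase on the nitro-bearing carbon at carbon path, 3.9 kcal/mol, is lower than that on the nitro-bearing carbon at oxygen path, 5.0 kcal/mol.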